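The forecaster's first thought on seeing `CCC[C:5]1=[C:2](C(F)(F)F)[CH2:3][S:9](=O)(=O)[CH2:7]1>>CCC[C:5]([C:2](C(F)(F)F)=[CH2:3])=[CH2:7].O=[S:9]=O` was that C3-S9 and C7-S9 should go in a single event. As drawn, from left to right, this step is a cheletropic loss of sulfur dioxide from a 3-sulfolene to a diene.

What can be read off the drawing before anything else? The ring has five atoms: S9, C3, C2, C5 and C7. C2 and C5 are joined by the drawn double bond. C2 bears the trifluoromethyl group and C5 bears the propyl group. C3 and C7 are plain methylene ends, each bonded to the sulfur. In the drawn product C2-C3 and C5-C7 are double bonds, C2-C5 is a single bond, and the sulfur has left as sulfur dioxide.

What does that suggest about the two bonds that break? The forecaster judged them nearly equivalent because the substituents sit on C2 and C5. It reasoned that the trifluoromethyl group should pull a little negative character toward C3. The forecaster concluded that C3-S9 should be a shade shorter than C7-S9 at the transition state.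

How high should the step be? The forecaster reasoned that the cost lay mostly in stretching two strong carbon-sulfur bonds partway before the new pi bonds paid back. It expected the trifluoromethyl group to raise the barrier slightly over that of an unsubstituted ring.

And where on the path should the saddle lie? The forecaster pictured both bonds stretched by similar amounts. It concluded that the transition state would stand central between reactant and separated products.

Each of those claims needs a number, and the geometry comes first. Take C3-S9 alone: the calculation has C3-S9 measuring 1.84 Å at the reactant end of the path and then C3-S9 measuring 2.43 Å at the transition state. The forecast of 2.40 Å for C3-S9 is 0.03 Å shorter than the calculated value and counts as a hit.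

The other bond needs the same two numbers. The optimised structures have C7-S9 measuring 1.83 Å at the reactant end of the path and then C7-S9 measuring 2.22 Å at the transition state. The forecast of 2.46 Å for C7-S9 is 0.24 Å longer than the calculated value. The forecast that C3-S9 would be shorter than C7-S9 at the transition state does not hold: C3-S9 is the longer bond.

Lengths leave a question open: how much bonding remains? Charges are IAO charges and bond orders are Wiberg bond orders in the IAO basis, at B3LYP-D3(BJ)/def2-SVP. The two bonds to sulfur show a bond order of 0.29 for C3-S9 at the transition state and a bond order of 0.39 for C7-S9. And the carbon skeleton? The ring carbons show a bond order of 1.42 for C3-C2, a bond order of 1.34 for C5-C7 and a bond order of 1.39 for C2-C5.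

How far have the breaking bonds come on their way? C3-S9 stands at 61% of its change in bond order, and C7-S9 stands at 50% of its change in bond order. The two breaking bonds have made 56% of their change in bond order on average. The blind forecast that the transition state would be central holds: the transition state is central.

What of the sulfur atom itself? The calculation places 1.93 e on S9 at the reactant end of the path and then 1.52 e on S9 at the transition state.

Does the path pause anywhere between its ends? The path runs in one stage.

That leaves the energies, and they need a convention. The level is ωB97M-V/def2-TZVP//B3LYP-D3(BJ)/def2-SVP in the gas phase and the energies are given in free energy (harmonic, 1 atm), unless something else is named; a barrier is counted from the minimum at the reactant end of the path. For the whole step there is a 9.3 kcal/mol reaction energy in free energy (harmonic, 1 atm) between the minima at the two ends of the path at ωB97M-V/def2-TZVP//B3LYP-D3(BJ)/def2-SVP in the gas phase. The crest of the path comes at a barrier of 33.5 kcal/mol in free energy (harmonic, 1 atm) above the minimum at the reactant end of the path at ωB97M-V/def2-TZVP//B3LYP-D3(BJ)/def2-SVP in the gas phase. The blind forecast of 31.0 kcal/mol for the barrier in free energy (harmonic, 1 atm) above the minimum at the reactant end of the path at ωB97M-V/def2-TZVP//B3LYP-D3(BJ)/def2-SVP in the gas phase lies 2.5 kcal/mol under the calculated value.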